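Question: how high is the barrier for the step in which `O=[c:9]1[o:7][c:1](C2CC2)[n:3][s:2]1` splits into `O=C=O` and `[S-][N+]#CC1CC1`, and from where is that barrier counted?

Answer: a cyclopropyl group sits on C1, and C9 carries the exocyclic oxygen as a carbonyl group. The five-membered ring runs from C1 through N3, S2, C9 and O7 back to C1, so C1 has O7 and N3 as its ring neighbours, while C9 has O7 and S2. Two bonds break, C1-O7 and S2-C9. Carbon dioxide departs with C9 and O7, and C1, N3 and S2 remain as a three-atom chain with a formal plus charge on nitrogen and a formal minus charge on sulfur.

The forecaster reasoned that a stable heterocycle has to be broken open here. It expected the cyclopropyl group to lower the barrier slightly compared with a plain alkyl group. The forecaster argued that the strong bonds of carbon dioxide would be set against the loss of the ring, and that the three-atom product would be a poor, charge-separated partner. It expected the product side to end somewhat above the reactant in electronic energy.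

Both quantities need a stated convention. The level is ωB97M-V/def2-TZVP//B3LYP-D3(BJ)/def2-SVP in the gas phase and the energies are given in electronic energy, unless something else is named; a barrier is counted from the reactant at its lowest located minimum. For the saddle point of this fragmentation, the calculation arrives at a 40.0 kcal/mol barrier in electronic energy above the reactant at its lowest located minimum at ωB97M-V/def2-TZVP//B3LYP-D3(BJ)/def2-SVP in the gas phase. The blind forecast of 32.0 kcal/mol for the barrier in electronic energy above the reactant at its lowest located minimum at ωB97M-V/def2-TZVP//B3LYP-D3(BJ)/def2-SVP in the gas phase was 8.0 kcal/mol too low. The overall change in the step has a reaction energy in electronic energy between the separate, relaxed molecules of the two sides at ωB97M-V/def2-TZVP//B3LYP-D3(BJ)/def2-SVP in the gas phase that comes to 22.5 kcal/mol. The blind forecast of 4.0 kcal/mol for the reaction energy in electronic energy between the separate, relaxed molecules of the two sides at ωB97M-V/def2-TZVP//B3LYP-D3(BJ)/def2-SVP in the gas phase was 18.5 kcal/mol too low.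

The same saddle point has a second starting point, and that count yields a 39.6 kcal/mol barrier in electronic energy above the minimum at the reactant end of the path at ωB97M-V/def2-TZVP//B3LYP-D3(BJ)/def2-SVP in the gas phase.

The remaining variable is the level applied to the fixed structures, and the barrier in electronic energy above the reactant at its lowest located minimum in the gas phase, always with the saddle point and the minima on both sides as optimised at B3LYP-D3(BJ)/def2-SVP, comes to 34.1 kcal/mol at B3LYP-D3(BJ)/def2-SVP, 39.8 kcal/mol at PBE0-D3(BJ)/def2-SVP, 36.6 kcal/mol at ωB97X-D/6-311+G(d,p), 39.8 kcal/mol at ωB97X-D/def2-SVP and 40.0 kcal/mol at ωB97M-V/def2-TZVP. Each of three levels can then be set against the geometry's own level. Set against B3LYP-D3(BJ)/def2-SVP, PBE0-D3(BJ)/def2-SVP//B3LYP-D3(BJ)/def2-SVP raises the barrier, counted from the reactant at its lowest located minimum, by 5.7 kcal/mol, both in electronic energy in the gas phase. In the second comparison, set against B3LYP-D3(BJ)/def2-SVP, ωB97X-D/def2-SVP//B3LYP-D3(BJ)/def2-SVP raises the barrier, counted from the reactant at its lowest located minimum, by 5.7 kcal/mol, both in electronic energy in the gas phase. In the third, set against B3LYP-D3(BJ)/def2-SVP, ωB97X-D/6-311+G(d,p)//B3LYP-D3(BJ)/def2-SVP raises the barrier, counted from the reactant at its lowest located minimum, by 2.5 kcal/mol, both in electronic energy in the gas phase.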